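`C[C:7]#[N+:10][C-:4](c1ccco1)[CH:5]=[C:3](C)[CH3:8]>>C/[CH:7]=[N:10]/[C:4](c1ccco1)=[CH:5]\[C:3](C)=[CH2:8]`

`C[C:7]#[N+:10][C-:4](c1ccc(C#N)cc1)[CH:5]=[C:3](C)[CH3:8]>>C/[CH:7]=[N:10]/[C:4](c1ccc(C#N)cc1)=[CH:5]\[C:3](C)=[CH2:8]`

The two reactions shown share their class: either one, taken from left to right as drawn, is a [1,6] shift of hydrogen from a methyl group, cis to the dipole on the far carbon of the vinyl group, to the nitrile carbon of a C-vinyl nitrile ylide, giving a 2-azatriene.

The single change between the two reactions is the group on C4: a furan ring in the 2-furyl member and a benzene ring bearing a cyano group in the 4-cyanophenyl member. On the left-hand side of each reaction stands a nitrile ylide. C7 is its nitrile carbon and carries a methyl group, N10 bears a positive formal charge, and C4 bears a negative one. C4 is bonded to N10 and to the vinyl carbon C5, and C5 is bonded to C3, which carries two methyl groups, one of them containing C8 and H8. On the right-hand side stands an azatriene with no formal charges. The H8-C7 bond is new there, and the H8-C8 bond is gone. C8-C3 rises to a double bond, which makes C8 a methylene end. C3-C5 drops to a single bond, and C5-C4 rises to a double bond. The triple bond of the nitrile unit appears on the right-hand side as a double bond. On both sides of both reactions, the changed group is bonded directly to C4, an atom whose bonds change, and C4 is next to N10 and C5. The two atoms that exchange H8 are further off: N10 stands between C4 and C7, and C5 and C3 stand between C4 and C8. The cyano group of the 4-cyanophenyl member sits on the ring carbon opposite the one bonded to C4.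

The four numbers rest on the structures optimised at B3LYP-D3(BJ)/def2-SVP, on which the harmonic frequencies are computed at the same level; what is compared throughout is the reaction energy at B3LYP-D3(BJ)/def2-SVP in the gas phase; lower means further towards the negative; at 1.0 kcal/mol or less apart, two reaction energies are too close to call; right-hand side less left-hand side, taken between the reactant and the product, each at its lowest located minimum: that is either member's reaction energy; the conditions behind a free energy are an ideal gas at 1 atm for each molecule, and 298.15 K.

Taken in electronic energy, the reaction energy is -20.5 kcal/mol in the 2-furyl member's case and -17.3 kcal/mol in the 4-cyanophenyl member's; the difference comes to 3.2 kcal/mol, and the lower value belongs to the 2-furyl member.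

For the reaction energy in free energy the calculation returns -18.7 kcal/mol for the 2-furyl member and -15.9 kcal/mol for the 4-cyanophenyl member; the two differ by 2.8 kcal/mol, with the 2-furyl member the lower.

The 4-cyanophenyl member's reaction energy less the 2-furyl member's equals the energy of an exchange on paper, in which the 4-cyanophenyl member's reaction runs forwards and the 2-furyl member's backwards.

The 2-furyl member's reaction energy shifts by +1.8 kcal/mol between electronic energy and free energy; the 4-cyanophenyl member's shifts by +1.4 kcal/mol; with its sign, the difference is +3.2 kcal/mol before and +2.8 kcal/mol after the change, 0.4 kcal/mol apart.

The count for this class covers 123 pairs built from 113 reactions: 0.5 kcal/mol is the median size of a difference's change, 2.1 kcal/mol that of a reaction energy's shift; in eight pairs out of ten the change is 1.0 kcal/mol or less; for the 88 pairs that can be ranked in electronic energy, the ranking in free energy is the same in 78, reversed in none and too close to call in 10; this pair is one of the pairs counted for the class.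

In the case of one more pair from this class, take the difference in free energy to be its value in electronic energy: within 1.0 kcal/mol of that value eight times out of ten; in 78 of the 88 ranked pairs the lower member stays the same; a difference changes by 0.5 kcal/mol in the median, a reaction energy on its own shifts by 2.1 kcal/mol: at least twice as much; whether the harmonic treatment is right in itself, these counts do not say.

Carried over unchanged, this pair's difference would be off by 0.4 kcal/mol, within the 1.0 kcal/mol allowed; and the 2-furyl member keeps the lower reaction energy from electronic energy to free energy.

How often such an estimate holds was counted on some computed cases of the class; for further cases it may hold less often.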